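The groups on the reacting atoms can be read straight off the drawing: `CC/[CH:2]=[C:3](\C)[C:7](=[OH+])[CH:5]=[CH2:8]>>CC[C@@H:2]1[CH2:8][CH+:5][C:7](O)=[C:3]1C`. The step drawn here, read from left to right, is a Nazarov cyclisation.

The reactant is a protonated ketone. Its carbonyl carbon, C7, carries no hydrogen and is double-bonded to an oxygen that bears one hydrogen and the formal positive charge. C7 has an alkene on each side, and the two alkenes differ in what they carry. On one side, C5 bears one hydrogen and is double-bonded to C8, a methylene end with two hydrogens; this alkene bears no carbon group. On the other side, C3 stands next to C7 and bears a methyl group, and it is double-bonded to C2, which bears one hydrogen and an ethyl group. Read along the chain, the five carbons run C2, C3, C7, C5, C8, with the oxygen on the middle one. The outer ends of this chain are C2 and C8, and one is a methylene end while the other bears the ethyl group.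

The new bond joins these two ends: C8-C2 forms. In the same step, C8-C5 drops to a single bond and C3-C2 drops to a single bond. One molecule reacts here, so the product holds the same atoms as the reactant.

The product holds a five-membered carbon ring. In it, C2 is a stereocentre bearing the ethyl group and one hydrogen, C8 is a ring methylene, C5 bears the formal positive charge, C7 bears a hydroxyl group and a double bond to C3, and C3 bears the methyl group.

Counted from the reactant at its lowest located minimum; in this class one molecule passes through the saddle point; all at B3LYP-D3(BJ)/def2-SVP in the gas phase, the geometries and harmonic frequencies too. Zero-point energy is what a molecule's vibrations keep at absolute zero; a barrier takes in its change from starting point to saddle point. In electronic energy 14.2 kcal/mol, with zero-point energy 13.8 kcal/mol: this reaction's correction comes to -0.4 kcal/mol. Four in five of 133 counted reactions of the class show a correction from -1.0 kcal/mol to -0.5 kcal/mol, median -0.8 kcal/mol. Taking 0.8 kcal/mol off the electronic barrier of each of these reactions gave the one with zero-point energy to within 0.3 kcal/mol in at least four cases in five: the margin to keep. Here: 13.4 kcal/mol with the median correction, 13.8 kcal/mol by the calculation: 0.4 kcal/mol apart, outside the margin.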